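Let us take this case from the side of somebody who has only the drawing. What could the forecaster see? The reactant `C[C:5]1(O)[C:9]2(N)[CH:3](N)[C:1]21C`, the product `C/[C:5](O)=[C:9](N)\[C:1](C)=[CH:3]/N`, the list of bonds that change, and the kind of calculation that was asked for. What could it not see? Any number that the calculation gives.

Read the drawing yourself. In the reactant the four labelled carbons make two three-membered rings that share the bond between C1 and C9. C5 carries a methyl and a hydroxyl group, C9 an amino group, C3 an amino group and a hydrogen, C1 a methyl group. Between reactant and product C9-C3 breaks and C5-C1 breaks. In the same comparison C9-C5 rises to a double bond and C1-C3 rises to a double bond. The product is one open-chain molecule with two double bonds.

How did the forecaster reason from there? The forecaster reasoned that an amino group on each end of C9-C3 would stabilise whatever character develops as that bond stretches. It therefore expected C9-C3 to be the longer of the two breaking bonds at the transition state. The forecaster thought that the hydroxyl and methyl groups around C5-C1 would help less, so that this bond should be stretched less. For the barrier, the forecaster argued that the three heteroatom groups and the conjugated product should bring it below that of the unsubstituted hydrocarbon. On the position, the forecaster judged that the energy release and the need to stretch one bond a good deal would balance, and it expected a central transition state.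

Now the calculation, geometry before energy. At the saddle point it gives C9-C3 at 1.60 Å and C5-C1 at 2.18 Å at the transition state. How far has each bond changed there? You need a convention for that: bond orders are Wiberg bond orders in the IAO basis and charges are IAO charges, at B3LYP-D3(BJ)/def2-SVP on the data set's geometries. On the two breaking bonds: C9-C3 has made 17% of its change in bond order at the transition state, and C5-C1 has made 50% of its change in bond order. Side by side, the bond order of C9-C3 at the transition state, 0.79, is larger than that of C5-C1, 0.47. The other two bonds of the four-membered ring of reacting atoms show a C9-C5 bond order of 1.13 at the transition state and a C1-C3 bond order of 1.07. For the pair of breaking bonds as a whole, on average the two breaking bonds stand at 34% of their change in bond order.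

How high is the saddle point? A word on conventions: unless something else is named, an energy here is an electronic energy at B3LYP-D3/TZVP in the gas phase, and a barrier is counted from the reactant as the data set optimised it on its own. The RGD1 data set gives the energies, at B3LYP-D3/TZVP; ours, on the set's geometries, are the bond orders and charges, at B3LYP-D3(BJ)/def2-SVP; the set assigned the saddle point to this reaction with a trained classifier, and it reports no path followed from it at a DFT level. The data set lists this step in the opposite direction: the side told here as the reactant is the one that it lists as the product, and the barrier told here is counted from the data set's own energies of the saddle point and of that side. The calculation gives a barrier of 34.1 kcal/mol in electronic energy at B3LYP-D3/TZVP in the gas phase (above the reactant as the data set optimised it on its own). For the two sides of the step it gives a reaction energy of -38.1 kcal/mol in electronic energy at B3LYP-D3/TZVP in the gas phase (between the molecules of the two sides, each as the data set optimised it on its own). The way back has a reverse barrier in electronic energy at B3LYP-D3/TZVP in the gas phase (above the product as the data set optimised it on its own) that comes to 72.1 kcal/mol.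

That leaves the verdicts, item by item. On the bond between the two amino-bearing carbons: the blind forecast of 2.15 Å for C9-C3 at the transition state was 0.55 Å too long. On the other breaking bond: the forecast of 1.80 Å for C5-C1 was 0.38 Å too short. On the place of the transition state: the blind forecast that the transition state would be central does not hold: the saddle point is early. On the barrier: the blind forecast of 30.0 kcal/mol for the barrier in electronic energy at B3LYP-D3/TZVP in the gas phase (above the reactant as the data set optimised it on its own) was 4.1 kcal/mol too low.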